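How far along its path does the saddle point of this step lie, and does the step go with its class?

Good question, and the place to begin is the drawing, where the groups on the reacting atoms can be read off: `c1ccc([C:2](COC/[CH:1]=[CH:6]/[CH:9]=[CH2:8])=[CH2:5])nc1>>c1ccc([C@@:2]23COC[C@@H:1]2[CH:6]=[CH:9][CH2:8][CH2:5]3)nc1`.

As drawn, from left to right, this step is an intramolecular Diels-Alder reaction.

Take the reactant atom by atom. The four carbons C1, C6, C9 and C8 make up the diene, with one double bond between C1 and C6 and another between C9 and C8. C8 is a methylene end and carries hydrogens alone. C6 and C9 each carry one hydrogen and no other group. C1, at the other end of the diene, carries one hydrogen and a methylene group, and that methylene is joined to an ether oxygen. The oxygen continues through a second methylene to C2. So a chain of three atoms links C1 to C2, and the diene and the second double bond belong to one molecule.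

That second double bond joins C2 and C5. C5 is again a methylene end. C2 carries the chain and a pyridine ring, attached through the ring carbon next to the nitrogen, so the ring nitrogen stands two bonds away from C2.

Now the bonds. C8-C5 forms. C1-C2 forms. C9-C6 rises to a double bond. C8-C9 drops to a single bond, C6-C1 drops to a single bond, and C5-C2 drops to a single bond.

The product has a six-membered carbocycle with one double bond, fused to a five-membered ring that holds the ether oxygen. The two rings share the bond C1-C2. C2 now has four carbon neighbours: C1, C5, the pyridine ring carbon and the chain methylene. C1 keeps its hydrogen, and C5 and C8 are now methylene groups of the carbocycle. The pyridine ring and the chain keep the atoms they had in the reactant.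

The path was followed from the saddle point down to both ends, and it joins these two structures.

How far a bond has come means the share that it has made of its change in Wiberg bond order between the path's two ends; energies are electronic, at B3LYP-D3(BJ)/def2-SVP, in the gas phase, counted from the minimum at the reactant end of the path. The barrier comes to 15.1 kcal/mol, the reaction energy to -34.8 kcal/mol. At the saddle point C8-C5 measures 2.12 Å (bond order 0.43) and C1-C2 measures 2.41 Å (bond order 0.24). The 166 steps of its class, computed alike, have a median of 35% for how far the two forming bonds have come at the saddle point, and eight of ten lie between 33% and 38%; here it is 34% on the mean: this step lies at the lower edge of that span, within a point of its end. Up to a reaction energy of -36.3 kcal/mol, their median, these steps make up the more downhill half, with saddle points at a median of 34%; the other half at 37%: in this class the bonds have come less far at the saddle points of the more downhill steps; this step is of the less downhill half. Three classes computed alike, in the order of their median reaction energies, each with that median and with the median of how far the bonds have come at its saddle points: this step's own class, 166 steps: -36.3 kcal/mol, 35%; 43 steps of the kind a 4 pi electrocyclic ring closure of a pentadienyl cation: -19.5 kcal/mol, 29%; 158 steps of the kind a loss of carbon monoxide from a furan-2,3-dione to an alpha-oxoketene: +18.8 kcal/mol, 69%. Eight of ten or more of the steps of this step's class keep within 3 points of its median; allow for as much on a next step of the class; less far the more downhill that next step is.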